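Let us put the pentafluorophenyl member on the board: `Fc1c(F)c(F)c(/[CH:8]=[CH:5]\[CH2:7][O:6][C:4]#[N:1])c(F)c1F>>Fc1c(F)c(F)c([C@H:8]([N:1]=[C:4]=[O:6])[CH:5]=[CH2:7])c(F)c1F`. Reading the two ends of that drawing, we see that N1-C8 forms and O6-C7 breaks. C4-O6 rises to a double bond, C7-C5 rises to a double bond, N1-C4 drops from a triple to a double bond, and C5-C8 drops to a single bond. The reacting atoms, N1, C4, O6, C7, C5 and C8, form a ring of six atoms at the transition state. Beside it we write the other member, `CC(C)O/[CH:8]=[CH:5]\[CH2:7][O:6][C:4]#[N:1]`, which has an isopropoxy group on C8, attached through its oxygen. That is the one change, and it sits directly on an atom that gains a bond.

The forecaster pictured a transition state with partial positive charge on C8 and C7. It argued that the oxygen lone pair of the isopropoxy group would feed into C8 and stabilise that charge. The forecaster reasoned that the pentafluorophenyl ring would lose its conjugation with the double bond as C8 became tetrahedral. It thought that the five fluorines would also disfavour positive charge at C8. The forecaster concluded that the isopropoxy member should have the lower barrier and guessed a figure for the gap.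

The level is ωB97M-V/def2-TZVP//B3LYP-D3(BJ)/def2-SVP in the gas phase, the energies are given in electronic energy and a barrier is counted from the reactant at its lowest located minimum, unless something else is named. On the direction of the effect, the blind forecast that the isopropoxy member would have the lower barrier holds: the barrier in electronic energy above the reactant at its lowest located minimum at ωB97M-V/def2-TZVP//B3LYP-D3(BJ)/def2-SVP in the gas phase for the pentafluorophenyl member, 22.6 kcal/mol, is higher than that for the isopropoxy member, 13.1 kcal/mol. The blind forecast of 5.0 kcal/mol for the gap by which the isopropoxy member would lie below the other, both barriers taken in electronic energy above the reactant at its lowest located minimum at ωB97M-V/def2-TZVP//B3LYP-D3(BJ)/def2-SVP in the gas phase, came out 4.5 kcal/mol too small. Put as one difference between the two members, the barrier in electronic energy above the reactant at its lowest located minimum at ωB97M-V/def2-TZVP//B3LYP-D3(BJ)/def2-SVP in the gas phase of the pentafluorophenyl member lies 9.5 kcal/mol above that of the isopropoxy member.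

Now to the transition states, with one convention for them: bond orders are Wiberg bond orders in the IAO basis, at B3LYP-D3(BJ)/def2-SVP. We take the bonds one at a time, and we start at the atom that carries the group. That bond is N1-C8. The share of its change in bond order that N1-C8 has made at the transition state of the pentafluorophenyl member, 17%, is larger than that at the transition state of the isopropoxy member, 9%. Then we turn to O6-C7, whose carbon C7 is joined through C5 to C8. The share of its change in bond order that O6-C7 has made at the transition state of the isopropoxy member, 59%, is smaller than that at the transition state of the pentafluorophenyl member, 65%. Each member now needs its two bonds set against each other. At the transition state of the isopropoxy member, O6-C7 is further along than N1-C8, and at the transition state of the pentafluorophenyl member, N1-C8 is less advanced than O6-C7.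

Next we look at the pair of bonds as a whole. The mean share of their change in bond order that the two forming and breaking bonds have made at the transition state of the pentafluorophenyl member, 41%, is larger than that at the transition state of the isopropoxy member, 34%. How evenly do the two bonds change? The synchronicity at the transition state of the pentafluorophenyl member, 0.41, is larger than that at the transition state of the isopropoxy member, 0.26. Where does each saddle point stand along its path? The transition state of the isopropoxy member is early, and the transition state of the pentafluorophenyl member is central. And where does each step end? The reaction energy in electronic energy between the reactant and the product, each at its lowest located minimum at ωB97M-V/def2-TZVP//B3LYP-D3(BJ)/def2-SVP in the gas phase for the isopropoxy member, -23.0 kcal/mol, is higher than that for the pentafluorophenyl member, -24.7 kcal/mol. We close the board with a second pair of barriers: the barrier in electronic energy above the reactant at its lowest located minimum at B3LYP-D3(BJ)/def2-SVP in the gas phase for the isopropoxy member, 9.3 kcal/mol, is lower than that for the pentafluorophenyl member, 16.6 kcal/mol.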